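As drawn, the two azides `N#CC[N:3]=[N+:1]=[N-:9]` and `[N-:9]=[N+:1]=[N:3]c1cccc(F)c1` carry a cyanomethyl group and a 3-fluorophenyl group on N3, and the alkene `[CH2:4]=[C:6](C#N)C#N` carries two cyano groups on C6 beside a bare methylene end, C4. The cyanomethyl reaction is written `N#CC[N:3]=[N+:1]=[N-:9].N#C[C:6](C#N)=[CH2:4]>>N#CC[N:3]1[N:1]=[N:9][CH2:4][C:6]1(C#N)C#N`, and the 3-fluorophenyl member is drawn with the same labels. Two bonds form, N3-C6 and N9-C4, and a ring of five atoms closes. C6-C4 and N1-N3 each drop to a single bond. The group that varies thus stands directly on an atom that gains a bond. In the cyanomethyl group a methylene separates N3 from the cyano group, and in the 3-fluorophenyl group the fluorine stands meta to N3.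

The forecaster reasoned that the two cyano groups would make the alkene strongly electron-poor, and that the barrier should drop as the azide became more electron-rich. The forecaster expected the cyanomethyl group to pull electron density from N3 through the saturated carbon and to leave a weaker nucleophile. It reasoned that the ring of the 3-fluorophenyl group would raise the filled orbital of the azide through conjugation. The forecaster judged that the mild pull of the meta fluorine would weigh less than this gain. It expected the 3-fluorophenyl member to have the lower barrier, and it guessed a definite size for the gap.

Unless the sentence names something else, read every energy as electronic energy at ωB97M-V/def2-TZVP on geometries from B3LYP-D3(BJ)/def2-SVP in the gas phase and every barrier as measured from the separated molecules. The blind forecast that the 3-fluorophenyl member would have the lower barrier holds: the barrier in electronic energy above the separated molecules at ωB97M-V/def2-TZVP//B3LYP-D3(BJ)/def2-SVP in the gas phase for the cyanomethyl member, 19.4 kcal/mol, is higher than that for the 3-fluorophenyl member, 18.3 kcal/mol. On the size of the difference, the blind forecast of 2.5 kcal/mol for the gap by which the 3-fluorophenyl member would lie below the other, both barriers taken in electronic energy above the separated molecules at ωB97M-V/def2-TZVP//B3LYP-D3(BJ)/def2-SVP in the gas phase, came out 1.4 kcal/mol too large, which counts as a hit. In the calculation, the barrier in electronic energy above the separated molecules at ωB97M-V/def2-TZVP//B3LYP-D3(BJ)/def2-SVP in the gas phase of the 3-fluorophenyl member lies 1.1 kcal/mol below that of the cyanomethyl member.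

The change stands on N3. The next bond to ask about is N3-C6. At the saddle point, N3-C6 at the transition state of the cyanomethyl member, 2.23 Å, is shorter than that bond at the transition state of the 3-fluorophenyl member, 2.32 Å. Charges are IAO charges and bond orders are Wiberg bond orders in the IAO basis, at B3LYP-D3(BJ)/def2-SVP. On N3 itself the calculation has -0.17 e on N3 at the transition state of the cyanomethyl member and -0.15 e on N3 at the transition state of the 3-fluorophenyl member. At the dicyano carbon, the charge on C6 at the transition state of the cyanomethyl member, -0.06 e, is more positive than that at the transition state of the 3-fluorophenyl member, -0.09 e.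

The other new bond, N9-C4, joins the terminal nitrogen to the methylene carbon, and N9 lies two bonds away from N3. Here the two members are about the same in the N9-C4 distance, the charge on N9 and the charge on C4, all at the transition state. Within the cyanomethyl member, N9-C4 at the transition state of the cyanomethyl member, 1.89 Å, is shorter than N3-C6, 2.23 Å. The partner reaction shows the same ordering of distances: N3-C6 at the transition state of the 3-fluorophenyl member, 2.32 Å, is longer than N9-C4, 1.87 Å. At the transition state of the 3-fluorophenyl member, N3-C6 is less advanced than N9-C4. The transition state is early in both members.

The step ends in the ring products `N#CCN1N=NCC1(C#N)C#N` and `N#CC1(C#N)CN=NN1c1cccc(F)c1`, and the reaction energy in electronic energy between the separate, relaxed molecules of the two sides at ωB97M-V/def2-TZVP//B3LYP-D3(BJ)/def2-SVP in the gas phase for the cyanomethyl member, -20.9 kcal/mol, and that for the 3-fluorophenyl member, -20.2 kcal/mol, are about the same. A second pair of barriers stands beside the first, and the barrier in electronic energy above the separated molecules at B3LYP-D3(BJ)/def2-SVP in the gas phase for the 3-fluorophenyl member, 11.2 kcal/mol, is lower than that for the cyanomethyl member, 13.2 kcal/mol.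

And the N3-C6 distance at the transition state beside the barrier?

In this pair the lower barrier in electronic energy above the separated molecules at ωB97M-V/def2-TZVP//B3LYP-D3(BJ)/def2-SVP in the gas phase goes with the longer N3-C6 distance at the transition state.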